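Start with what sits on the reacting atoms in `CC[C:1](C)=[N+:9]=[N-:4].C[C:6]#[CH:5]>>CC[C@@:1]1(C)[N:9]=[N:4][CH:5]=[C:6]1C`: C1 carries an ethyl group and a methyl group, C6 carries a methyl group, and C5 carries one hydrogen. As drawn, from left to right, this step is a 1,3-dipolar cycloaddition of a diazo compound to an alkyne. The diazo compound has a chain of three atoms, C1, N9 and N4. As drawn, a double bond joins C1 to N9 and another joins N9 to N4, with a formal positive charge on N9 and a formal negative charge on N4. N4 is the outer atom of that chain and bears nothing else. The alkyne is propyne, with its triple bond between C6 and C5. C5 is the terminal carbon, and C6 is the inner carbon that holds the methyl group. Propyne has two different ends, so the pairing as drawn is worth reading with care: C1 meets C6, the end with the methyl group, and N4 meets C5, the end with the hydrogen. Two bonds form. C1-C6 forms between the two carbons that carry the alkyl groups, and N4-C5 forms between the outer nitrogen and the carbon with the hydrogen. C1-N9 drops to a single bond, and C6-C5 drops to a double bond. At the saddle point the reacting atoms form a ring of five atoms. The product is a neutral five-membered ring. Its C1 now bears four different groups, the ethyl group, the methyl group, N9 and C6, and it is drawn as one of its two mirror forms. Gas phase, electronic energies, barriers from the separated molecules; the geometries come from B3LYP-D3(BJ)/def2-SVP. The barrier of this step: 12.0 kcal/mol at B3LYP-D3(BJ)/def2-SVP; 14.1 kcal/mol at B3LYP-D3(BJ)/def2-TZVP; the move, +2.1 kcal/mol. Its class, 226 steps computed alike, has a median of +2.8 kcal/mol for that change, with eight of ten from +1.8 kcal/mol to +4.6 kcal/mol: this step lies inside that span. In eight of ten or more of these steps the class's median, added to the barrier at B3LYP-D3(BJ)/def2-SVP, gave the barrier at B3LYP-D3(BJ)/def2-TZVP to within 1.8 kcal/mol: on a next step of the class computed alike allow for that much. Tried on this step: 14.8 kcal/mol expected, 14.1 kcal/mol found at B3LYP-D3(BJ)/def2-TZVP: off by 0.7 kcal/mol, inside the allowance.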